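A: `C/[N:8]=[C:4](N)\[C:11](O)=[CH:9]/C` and `C1O[C@H]1[C@@H]1[NH:3][CH2:7]1`. The first reaction starts from an open chain, the second reaction from two small rings joined by a single bond.

B: Go through the chain atom by atom, starting at N8.

A: N8 bears a methyl group and is doubly bonded to C4. C4 bears an amino group and is singly bonded to C11. C11 bears a hydroxyl group and is doubly bonded to C9. C9 bears one hydrogen and a methyl group. Two double bonds with one single bond between them, nitrogen at one end, carbon at the other. The drawing also fixes the arrangement at both double bonds.

B: N8 and C9 are the ends of the four-atom run. Show what becomes of them.

A: `C/[N:8]=[C:4](N)\[C:11](O)=[CH:9]/C>>C[N:8]1[C:4](N)=[C:11](O)[CH:9]1C`. C9-N8 forms, and the chain turns into a ring made of N8, C4, C11 and C9. C4-N8 drops to a single bond, C11-C9 drops to a single bond, and C4-C11 rises to a double bond. The product is a four-membered ring with one nitrogen and one double bond in it. One bond forms and none breaks.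

B: The amino group, the hydroxyl group and both methyl groups keep their places, then.

A: Every one of them. The amino group still stands on C4, the hydroxyl group on C11, one methyl group on N8, the other on C9. Every hydrogen stays on the atom that held it at the start. New at the end are the ring and the double bond between the two carbons that bear the amino and the hydroxyl group.

B: Now the molecule with N3 and C7.

A: Two three-membered rings. One holds an oxygen and two carbons. The other holds N3, C7 and a third carbon, and the third carbon is bonded to a carbon of the oxygen ring. N3 bears one hydrogen. C7 bears two, one of them H7. N3 and C7 are direct neighbours in their ring. Both carbons of the link between the rings carry a stereo mark.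

B: H7 is the named hydrogen. Say where it goes.

A: `C1O[C@H]1[C@@H]1[NH:3][CH2:7]1>>C1O[C@H]1[C@@H]1[NH2+:3][CH-:7]1`. C7-H7 breaks and N3-H7 forms: the hydrogen steps from the carbon to the neighbouring nitrogen. N3 ends with two hydrogens and a positive formal charge, C7 with one hydrogen and a negative formal charge. Both rings are still there at the end, the oxygen ring is drawn alike on both sides, and the stereo marks are unchanged. One bond forms and one breaks.

B: Set the two side by side, group by group and bond by bond.

A: Alike: each has one molecule on the left and one on the right, each holds nitrogen and oxygen, and in each a nitrogen atom receives the new bond. Unalike in much. The first reaction makes a ring and turns two double bonds into one, with no formal charge on either side. The second reaction keeps its rings, has no double bond anywhere, and ends with two formal charges on neighbouring atoms. The new bond of the first reaction joins nitrogen to carbon, the new bond of the second reaction joins nitrogen to hydrogen.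

B: Count the bonds to hydrogen in each drawing.

A: Ten in the chain of the first reaction, seven in the two-ring molecule of the second reaction. Going by the ends of the changing bonds, one or more of the bonds that form or break in the second reaction end at a hydrogen atom, in the first reaction none does; both start from one molecule and end as one. All barriers here stand at ωB97M-V/def2-TZVP on geometries from B3LYP-D3(BJ)/def2-SVP in the gas phase; each barrier is counted from the minimum at the reactant end of the path. A frequency calculation at B3LYP-D3(BJ)/def2-SVP gives the zero-point and thermal terms; the temperature is 298.15 K. For the first reaction, in kcal/mol: 64.9 in electronic energy, 63.2 with zero-point energy, 63.0 as an enthalpy, 63.6 as a free energy (harmonic, 1 atm), 63.4 as a free energy (low modes after Grimme, 1 M). For the second reaction, in kcal/mol: 67.5 in electronic energy, 64.0 with zero-point energy, 64.0 as an enthalpy, 64.1 as a free energy (harmonic, 1 atm), 64.0 as a free energy (low modes after Grimme, 1 M). Moving the standard state from 1 atm to 1 M leaves both free-energy barriers as they are: in each reaction one species goes in and one saddle point comes out. Apart from the standard state, the last step moves the first reaction's barrier by about -0.1 and the second's by about 0.0 kcal/mol: the low modes' treatment after Grimme.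

B: With the hydrogen shift set beside the ring closure, adding zero-point energy moves the second reaction's barrier by -3.5 and the first reaction's by -1.7 kcal/mol: the second reaction's step is the lower by 1.8 kcal/mol.

A: C7-H7 is the bond to hydrogen that breaks, and the first reaction has ten modes above 2,500 cm-1 in the reactant and ten at the saddle point; the second has seven and six; in both the first count equals the number of bonds to hydrogen atoms. Ring closure and hydrogen shift taken in turn, of the two zero-point steps the modes above 2,500 cm-1 give -0.3 in the first reaction and -4.7 kcal/mol in the second, 4.4 kcal/mol apart, the lower in the second reaction; all other modes together give -1.4 in the first and +1.2 kcal/mol in the second. H7 is one of the atoms whose bonds change, and, as in 79 of 100 pairs of this kind, the reaction with a hydrogen among the atoms whose bonds form or break has the lower zero-point step. In the second reaction the bond to hydrogen that is being broken has lost its stiff stretch at the saddle point: that motion has become the way over the barrier; half a quantum of a stretch near 3,000 cm-1, some 4 kcal/mol, is no longer there to be paid. Placed among other closures of a four-membered ring, -1.7 kcal/mol is the first reaction's zero-point step; the 2,894 reactions from one molecule with no hydrogen among the atoms whose bonds form or break, whose changing bonds close a ring of four, have a median of -1.9, with the first tenth at -3.3 and the last at -0.8 kcal/mol: it lies between the two tenths.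

B: Next to other shifts of a hydrogen from carbon to nitrogen, the second reaction's zero-point step, -3.5 kcal/mol, lies between the first and the last tenth of the 624 reactions from one molecule, where a hydrogen goes from carbon to nitrogen: median -3.9, first and last tenth -4.9 and -3.1 kcal/mol.

A: Chain and two-ring molecule side by side once again, the second reaction's barrier is the higher by 2.6 kcal/mol in electronic energy; in free energy (low modes after Grimme, 1 M) no more than 1.0 kcal/mol lies between the two.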